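Which bonds are made and broken in `COC(=O)c1ccc([S@:8](=O)[O:3][CH2:7][C:9]#[CH:5])cc1>>COC(=O)c1ccc([S@@:8](=O)([CH:5]=[C:9]=[CH2:7])=[O:3])cc1`, and where does the computed barrier of this step stand within its class? The bond C5-S8 has to be made and the bond C7-O3 has to be broken. As drawn, from left to right, this step is a [2,3] rearrangement of a propargyl sulfinate to an allenyl sulfone. In the reactant, S8 is a three-coordinate sulfur: it carries a benzene ring, one doubly bonded oxygen and the singly bonded O3. The benzene ring bears a methyl ester group para to S8. O3 links S8 to C7, a methylene carbon, and C7 is joined to C9. C9 and C5 share a triple bond, and C5 is the terminal alkyne carbon, with one hydrogen. In the product, S8 is four-coordinate: it carries the benzene ring, two doubly bonded oxygens, one of them O3, and C5. O3-S8 rises to a double bond. C5 is the sulfur-bound end of the allene, and C5-C9 is a double bond where the reactant has a triple bond. C9-C7 rises to a double bond, and C7 is the methylene end of the allene. At the saddle point the reacting atoms form a ring of five atoms. As its zero a barrier has the reactant at its lowest located minimum; barriers are told in electronic energy, at B3LYP-D3(BJ)/def2-SVP; nothing was optimised in a solvent model: the gas-phase geometries are kept, and the energy in such a model is computed on them as they are. For this step a barrier of 32.4 kcal/mol in the gas phase stands beside one of 31.6 kcal/mol in a conductor-like polarizable continuum model of toluene: a change of -0.8 kcal/mol. Across the 79 steps counted in this class, this change of medium moves the barrier by -1.0 kcal/mol in the median; -1.6 kcal/mol to -0.7 kcal/mol covers eight of ten steps; this step, itself counted, lies within that span. As for a further step of this class, the barrier in the gas phase less 1.0 kcal/mol serves as the estimate of the one in the conductor-like model of toluene, in most cases within 0.6 kcal/mol (so far does the span reach from its median); that margin is on the change of medium alone; more than half of the median shift is margin here (0.6 kcal/mol of 1.0 kcal/mol): the direction carries to a further step, the size much less so. For the step at hand, 32.4 kcal/mol less 1.0 kcal/mol gives 31.4 kcal/mol, beside 31.6 kcal/mol computed in the conductor-like model of toluene, and that leaves 0.2 kcal/mol, inside the margin; the barrier in the gas phase, left as it is, lies 0.8 kcal/mol from the value computed in the conductor-like model of toluene.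

How often such an estimate holds was counted on some computed cases of the class; for further cases it may hold less often.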